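For the step `C/[CH:8]=[CH:2]/[CH2:6][CH2:7]/[CH:4]=[CH:3]/c1ccc(O)cc1>>C[C@@H:8]([CH:2]=[CH2:6])[C@H:3](c1ccc(O)cc1)[CH:4]=[CH2:7]`, how high is the barrier at the level of the geometry, and what do the other levels of theory give for the same saddle point?

C8-C3 has to be made and C6-C7 has to be broken. C8 bears the methyl group and C3 bears the hydroxyphenyl ring. In the same step, C2-C6 rises to a double bond and C7-C4 rises to a double bond, while C8-C2 drops to a single bond and C4-C3 drops to a single bond. The product therefore carries a vinyl group on C8 and another on C3. As drawn, from left to right, this step is a Cope rearrangement.

The saddle point and the minima on both sides were optimised at B3LYP-D3(BJ)/def2-SVP in the gas phase, and every other level here is a single point on those geometries. At the saddle point the reacting atoms C8, C2, C6, C7, C4 and C3 form a ring of six atoms, in a boat. How high is the barrier at the level of these geometries? What is the reaction energy there? And what does each other level give for both?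

Unless the sentence names something else, read every energy as electronic energy at B3LYP-D3(BJ)/def2-SVP in the gas phase and every barrier as measured from the reactant at its lowest located minimum. To reach the saddle point, the reactant has to cross a 39.8 kcal/mol barrier at B3LYP-D3(BJ)/def2-SVP in the gas phase, in electronic energy, above the reactant at its lowest located minimum. Its two ends are separated by a reaction energy of 8.3 kcal/mol at B3LYP-D3(BJ)/def2-SVP in the gas phase, in electronic energy, between the reactant and the product, each at its lowest located minimum.

Now the functional stays and the basis set is exchanged. The reactant here faces a 38.9 kcal/mol barrier at B3LYP-D3(BJ)/def2-TZVP//B3LYP-D3(BJ)/def2-SVP in the gas phase, in electronic energy, above the reactant at its lowest located minimum. The step comes with a reaction energy of 7.8 kcal/mol at B3LYP-D3(BJ)/def2-TZVP//B3LYP-D3(BJ)/def2-SVP in the gas phase, in electronic energy, between the reactant and the product, each at its lowest located minimum. Going from B3LYP-D3(BJ)/def2-SVP to B3LYP-D3(BJ)/def2-TZVP//B3LYP-D3(BJ)/def2-SVP, in electronic energy in the gas phase, moves the barrier, counted from the reactant at its lowest located minimum, by 0.9 kcal/mol: the two values count as about the same.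

A second exchange of basis set, with the same functional, is the next case. This time the calculation arrives at a 40.2 kcal/mol barrier at B3LYP-D3(BJ)/6-31G(d)//B3LYP-D3(BJ)/def2-SVP in the gas phase, in electronic energy, above the reactant at its lowest located minimum. Its two ends now stand at a reaction energy of 8.4 kcal/mol at B3LYP-D3(BJ)/6-31G(d)//B3LYP-D3(BJ)/def2-SVP in the gas phase, in electronic energy, between the reactant and the product, each at its lowest located minimum. Going from B3LYP-D3(BJ)/def2-SVP to B3LYP-D3(BJ)/6-31G(d)//B3LYP-D3(BJ)/def2-SVP, in electronic energy in the gas phase, moves the barrier, counted from the reactant at its lowest located minimum, by 0.4 kcal/mol: the two values count as about the same.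

The next level keeps that basis set and leaves out the dispersion term. The saddle point then stands at a 46.7 kcal/mol barrier at B3LYP/6-31G(d)//B3LYP-D3(BJ)/def2-SVP in the gas phase, in electronic energy, above the reactant at its lowest located minimum. The step carries a reaction energy of 13.2 kcal/mol at B3LYP/6-31G(d)//B3LYP-D3(BJ)/def2-SVP in the gas phase, in electronic energy, between the reactant and the product, each at its lowest located minimum. Going from B3LYP-D3(BJ)/def2-SVP to B3LYP/6-31G(d)//B3LYP-D3(BJ)/def2-SVP, in electronic energy in the gas phase, raises the barrier, counted from the reactant at its lowest located minimum, by 6.9 kcal/mol.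

Now another functional enters, with the basis set of the first single point. The reactant has to cross a 43.2 kcal/mol barrier at PBE0-D3(BJ)/def2-TZVP//B3LYP-D3(BJ)/def2-SVP in the gas phase, in electronic energy, above the reactant at its lowest located minimum. Between the two ends stands a reaction energy of 8.4 kcal/mol at PBE0-D3(BJ)/def2-TZVP//B3LYP-D3(BJ)/def2-SVP in the gas phase, in electronic energy, between the reactant and the product, each at its lowest located minimum. Going from B3LYP-D3(BJ)/def2-SVP to PBE0-D3(BJ)/def2-TZVP//B3LYP-D3(BJ)/def2-SVP, in electronic energy in the gas phase, raises the barrier, counted from the reactant at its lowest located minimum, by 3.4 kcal/mol.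

The last level brings a third functional, with the basis set of the geometry. Here the step shows a 48.9 kcal/mol barrier at ωB97X-D/def2-SVP//B3LYP-D3(BJ)/def2-SVP in the gas phase, in electronic energy, above the reactant at its lowest located minimum. It comes with a reaction energy of 7.0 kcal/mol at ωB97X-D/def2-SVP//B3LYP-D3(BJ)/def2-SVP in the gas phase, in electronic energy, between the reactant and the product, each at its lowest located minimum. Going from B3LYP-D3(BJ)/def2-SVP to ωB97X-D/def2-SVP//B3LYP-D3(BJ)/def2-SVP, in electronic energy in the gas phase, raises the barrier, counted from the reactant at its lowest located minimum, by 9.1 kcal/mol.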